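I take the drawing first: `Cl[C:4]1=[CH:6]C[CH:3]=[CH:9]1.c1coc([CH:2]=[O:5])n1>>Cl[C:4]1=[CH:9][C@@H:3]2C[C@H:6]1[C@@H:2](c1ncco1)[O:5]2`. A chlorine sits on C4, and C4 is bonded to C6 and to C9. C3 stands next to C9. A methylene carbon joins C6 to C3, so the ring has five atoms. C6 and C3 are the two ends of the diene. In the other molecule, C2 is the aldehyde carbon. It carries an oxazole ring and a double bond to O5.

Now the bonds. C6-C2 forms. C3-O5 forms. C4-C9 rises to a double bond. C6-C4 drops to a single bond. C9-C3 drops to a single bond. C2-O5 drops to a single bond. At the exo transition state, the reacting atoms form a ring of six atoms.

The step drawn here, read from left to right, is a hetero-Diels-Alder reaction of a diene with a heterodienophile.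

What should the barrier look like from the structures alone? The forecaster reasoned that a carbonyl group should be a poor partner for a diene. It expected no easy approach without a Lewis acid. The oxazole ring should lower the carbonyl's unoccupied orbital and trim the barrier somewhat. The forecaster thought the chlorine would have a small effect. The diene should be reactive in its locked s-cis form.

The forecaster reasoned that two pi bonds would become two sigma bonds. It argued that a strong carbon-oxygen pi bond would be given up. It expected the conjugation between the oxazole ring and the carbonyl to be lost. The forecaster assumed the bicyclic frame would cost energy. It concluded that the product should still lie below the reactants.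

I need numbers now. Here the level is ωB97M-V/def2-TZVP//B3LYP-D3(BJ)/def2-SVP in the gas phase, energies are told in electronic energy and a barrier is measured from the separated molecules, save where something else is named.

The calculation arrives at a 17.1 kcal/mol barrier above the separated molecules, in electronic energy at ωB97M-V/def2-TZVP//B3LYP-D3(BJ)/def2-SVP in the gas phase. The blind forecast of 23.0 kcal/mol for the barrier in electronic energy above the separated molecules at ωB97M-V/def2-TZVP//B3LYP-D3(BJ)/def2-SVP in the gas phase lies 5.9 kcal/mol over the calculated value.

I keep the geometries and change the level. On the geometries optimised at B3LYP-D3(BJ)/def2-SVP, the saddle point's and those of the minima on both sides, the barrier in electronic energy above the separated molecules in the gas phase comes to 14.0 kcal/mol at B3LYP-D3(BJ)/def2-SVP, 21.4 kcal/mol at B3LYP/6-31G(d), 14.8 kcal/mol at M06-2X/6-31G(d) and 17.1 kcal/mol at ωB97M-V/def2-TZVP.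

I take the shifts one at a time. From B3LYP-D3(BJ)/def2-SVP to B3LYP/6-31G(d)//B3LYP-D3(BJ)/def2-SVP the barrier, counted from the separated molecules, rises by 7.4 kcal/mol; both barriers are in electronic energy in the gas phase. In the second comparison, from B3LYP-D3(BJ)/def2-SVP to M06-2X/6-31G(d)//B3LYP-D3(BJ)/def2-SVP the barrier, counted from the separated molecules, moves by 0.8 kcal/mol: the two values count as about the same; both barriers are in electronic energy in the gas phase.

Where does the step lead? The path ends with a reaction energy that comes to -2.3 kcal/mol between the minima at the two ends of the path, in electronic energy at B3LYP-D3(BJ)/def2-SVP in the gas phase. It also shows a reaction energy that comes to -8.3 kcal/mol between the minima at the two ends of the path, in electronic energy at ωB97M-V/def2-TZVP//B3LYP-D3(BJ)/def2-SVP in the gas phase. I note a reaction energy that comes to -13.6 kcal/mol between the separate, relaxed molecules of the two sides, in electronic energy at ωB97M-V/def2-TZVP//B3LYP-D3(BJ)/def2-SVP in the gas phase. The blind forecast of -12.0 kcal/mol for the reaction energy in electronic energy between the separate, relaxed molecules of the two sides at ωB97M-V/def2-TZVP//B3LYP-D3(BJ)/def2-SVP in the gas phase lies 1.6 kcal/mol over the calculated value and counts as a hit.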